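`C[C:3]#[N+:9][O-:7].C[C@@H](Br)[CH:2]=[O:6]`

A methyl group sits on C3 of the nitrile oxide, and a carbon that bears bromine, a methyl group and a hydrogen sits right next to C2 of the aldehyde: `C[C:3]#[N+:9][O-:7].C[C@@H](Br)[CH:2]=[O:6]>>C[C@@H](Br)[C@@H:2]1[O:7][N:9]=[C:3](C)[O:6]1`. As drawn, from left to right, this step is a 1,3-dipolar cycloaddition of a nitrile oxide to a carbonyl group.

The nitrile oxide, `C[C:3]#[N+:9][O-:7]`, is a chain of three atoms, C3, N9 and O7, with a triple bond between C3 and N9. N9 carries the formal plus charge and O7 the formal minus charge, and C3 bears only its methyl group. The partner, `C[C@@H](Br)[CH:2]=[O:6]`, is a small aldehyde: C2 is double-bonded to O6 and bears one hydrogen and the neighbouring carbon. That neighbouring carbon is a stereocentre. The bromine stands on it, one atom away from C2.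

Two bonds must form. C3-O6 is a new bond from the carbon of the nitrile oxide to the oxygen of the aldehyde. O7-C2 is a new bond from the oxygen of the nitrile oxide to the carbon of the aldehyde. O6-C2 drops to a single bond. C3-N9 goes from the triple bond of the nitrile oxide to a double bond.

The product, `C[C:3]1=[N:9][O:7][C@@H:2]([C@@H](C)Br)[O:6]1`, holds a new five-membered ring that runs from C2 through O7, N9, C3 and O6 back to C2, and it carries no formal charges. C3 bears the methyl group. C2 bears its hydrogen and the bromine-bearing carbon, and it is now a stereocentre too. The bromine-bearing carbon is drawn with the same arrangement on both sides.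

Barriers from the separated molecules, in electronic energy, in the gas phase, on geometries optimised at B3LYP-D3(BJ)/def2-SVP. 6.9 kcal/mol at B3LYP-D3(BJ)/def2-SVP, 8.4 kcal/mol at ωB97M-V/def2-TZVP: this step's barrier moves by +1.5 kcal/mol between the two. Over 47 steps of the class, computed alike, that change has a median of +2.2 kcal/mol; its middle eight tenths run from +1.5 kcal/mol to +3.0 kcal/mol: this step lies at the lower edge of that span. A next step of this class computed alike: its barrier at B3LYP-D3(BJ)/def2-SVP plus the class's median, give or take 0.8 kcal/mol, is what to expect at ωB97M-V/def2-TZVP: it held in eight of ten or more of these steps. This step's own sum, 9.1 kcal/mol, misses its barrier at ωB97M-V/def2-TZVP by 0.7 kcal/mol: within the allowance; taken as it is, the barrier at B3LYP-D3(BJ)/def2-SVP misses that at ωB97M-V/def2-TZVP by 1.5 kcal/mol; this step is one of the 47 steps counted.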